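`[CH2:3]=[S+:7][O-:9].CC/[CH:2]=[CH:1]/C=O>>CC[C@H:2]1[CH2:3][S:7][O:9][C@@H:1]1C=O`

`[CH2:3]=[S+:7][O-:9].CO/[CH:2]=[CH:1]/C=O>>CO[C@@H:2]1[CH2:3][S:7][O:9][C@H:1]1C=O`

Each of the two reactions drawn here, read from left to right, is a 1,3-dipolar cycloaddition of a sulfine (a thiocarbonyl oxide) to an alkene.

The single change between the two structures is the group on C2: an ethyl group in the ethyl member, and a methoxy group, attached through its oxygen, in the methoxy member. C2 is a reacting atom, and the changed group sits directly on this atom, which receives a new bond. Both members share the sulfine, in which the methylene carbon C3 is double-bonded to S7; S7 bears the positive formal charge and is bonded to O9, which bears the negative one. The other molecule in each reaction is an alkene with a double bond between C2 and C1, and C1 bears a formyl group. In both reactions, C3-C2 and O9-C1 form, and no bond breaks as drawn. C2-C1 drops to a single bond, and C3-S7 drops to a single bond. Each product is an uncharged, saturated five-membered ring of C3, S7, O9, C1 and C2, with the formyl group on C1 and the ethyl or methoxy group on C2.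

Two barriers that lie 1.0 kcal/mol or less apart count as too close to call; the zero of both barriers is the separated molecules; electronic energy and the level B3LYP-D3(BJ)/def2-SVP hold for every barrier here; the energies in both media rest on the geometries optimised in the gas phase. The barriers in the gas phase are 6.6 kcal/mol for the ethyl member and 11.4 kcal/mol for the methoxy member; the gap is 4.8 kcal/mol, and the lower barrier is the ethyl member's. In a conductor-like polarizable continuum model of toluene the barrier is 8.1 kcal/mol for the ethyl member and 13.4 kcal/mol for the methoxy member; the gap is 5.3 kcal/mol, and the lower barrier is the ethyl member's. The change from the gas phase to the conductor-like model of toluene moves the ethyl member's barrier by +1.5 kcal/mol and the methoxy member's by +2.0 kcal/mol; the gap, the methoxy member's barrier less the ethyl member's, goes from +4.8 kcal/mol to +5.3 kcal/mol: a move of 0.5 kcal/mol. Among 436 counted pairs that 356 reactions of the class form, the sizes of the moves have these medians: 1.2 kcal/mol for a barrier, 0.3 kcal/mol for a gap; for eight of ten gaps the move is 0.6 kcal/mol or less; where the gap is called in the gas phase, in 297 pairs, the order holds in the conductor-like model of toluene in 272, turns in none and is too close to call in 25; the count holds this pair too. When a further pair of the class is taken up, the gap in the gas phase carries over to the conductor-like model of toluene as it is, within 0.6 kcal/mol in eight cases of ten; the barriers themselves move at least twice as far: 1.2 kcal/mol in the median against 0.3 kcal/mol; how true the continuum model is lies outside these numbers. This pair's gap moves by 0.5 kcal/mol, within the 0.6 kcal/mol that eight of ten keep; the ethyl member has the lower barrier in the gas phase and in the conductor-like model of toluene alike: the order holds.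

How often such an estimate holds was counted on some computed cases of the class; for further cases it may hold less often.

A basis as small as def2-SVP describes oxidised sulfur poorly. B3LYP-D3(BJ)/def2-SVP puts the gas-phase barriers too low: on the same geometries ωB97M-V/def2-TZVP gives 18.7 kcal/mol for the ethyl member and 24.2 kcal/mol for the methoxy member.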